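Two bonds have to be made in `C=C[C:1]#[N+:4][O-:9].C[C:8](C(F)(F)F)=[O:7]>>C=C[C:1]1=[N:4][O:9][C@:8](C)(C(F)(F)F)[O:7]1`: C1-O7 and O9-C8. The step drawn here, read from left to right, is a 1,3-dipolar cycloaddition of a nitrile oxide to a carbonyl group.

Start with the left-hand partner, `C=C[C:1]#[N+:4][O-:9]`. What do you see along its reacting chain? C1 carries a vinyl group and is tied to N4 by a triple bond. N4 bears a formal positive charge and is singly bonded to O9, which bears a formal negative charge. You have a chain of three atoms, C1, N4 and O9, and its two ends are the atoms that take on new partners. The two carbons of the vinyl group carry no label, and none of their bonds appears among the changes.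

Now the right-hand partner, `C[C:8](=[O:7])C(F)(F)F`, a ketone. What sits on its carbonyl carbon, C8? A methyl group, a trifluoromethyl group and a double bond to O7.

How do the ends pair up? C1 takes the carbonyl oxygen, O7, and O9 takes the carbonyl carbon, C8. Is anything broken outright? No bond is lost. C1-N4, drawn triple in the reactant, is drawn double in the product, and O7-C8 drops to a single bond. At the saddle point the reacting atoms C1, N4, O9, C8 and O7 form a ring of five atoms.

What is new in the product, `C=C[C:1]1=[N:4][O:9][C@:8](C)(C(F)(F)F)[O:7]1`? A five-membered ring of two carbons, two oxygens and one nitrogen, with both formal charges gone. C1 now bears the vinyl group, O7 and a double bond to N4. C8 bears the methyl group, the trifluoromethyl group, O7 and O9. C8 is a stereocentre, drawn as a single mirror form.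

Barriers from the separated molecules, in electronic energy, in the gas phase, on geometries optimised at B3LYP-D3(BJ)/def2-SVP. This step's barrier is 5.2 kcal/mol at B3LYP-D3(BJ)/def2-SVP and 7.2 kcal/mol at ωB97M-V/def2-TZVP: it moves by +2.0 kcal/mol. In its class, 42 steps computed alike, the same change comes to +2.0 kcal/mol in the median and to between +1.5 kcal/mol and +2.7 kcal/mol in eight of ten: this step lies inside that span. The barrier at B3LYP-D3(BJ)/def2-SVP with the class's median added came within 0.7 kcal/mol of the barrier at ωB97M-V/def2-TZVP in eight of ten or more of these steps: allow for as much on a next step of the class. On this step itself 5.2 kcal/mol with the median added gives 7.2 kcal/mol, 0.0 kcal/mol from the 7.2 kcal/mol at ωB97M-V/def2-TZVP: within that allowance; taken as it is, the barrier at B3LYP-D3(BJ)/def2-SVP misses that at ωB97M-V/def2-TZVP by 2.0 kcal/mol; this step is one of the 42 steps counted.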